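Which bonds have to be made, and which lost, between the two sides of `COC(=O)[CH:7]=[N+:6]=[N-:2].C/[N:4]=[CH:1]/CC(F)F>>COC(=O)[C@@H:7]1[N:6]=[N:2][N:4](C)[C@@H:1]1CC(F)F`?

The step drawn here, read from left to right, is a 1,3-dipolar cycloaddition of a diazo compound to an imine.

Two bonds form: C7-C1 and N2-N4. C7-N6 drops to a single bond, and C1-N4 drops to a single bond as well. No atom leaves its partner, and both sides hold the same atoms.

What are the two molecules on the left? One is a diazo compound, a methyl ester in which C7 carries one hydrogen and the carbonyl carbon of the ester group. C7 is double-bonded to N6, which bears a formal positive charge, and N6 is double-bonded to the terminal N2, which bears a formal negative charge. The other is an imine: N4 carries a methyl group, and C1 carries one hydrogen and a difluoroethyl side chain with both fluorines on its terminal carbon.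

What stands on the right? There is one molecule, with a five-membered ring of two carbons and three nitrogens. Around the ring, C7 is bonded to N6, N6 to N2 by a double bond, N2 to N4, N4 to C1, and C1 to C7. The molecule carries no formal charges. C7 and C1 are stereocentres as drawn.

One set of geometries, optimised at B3LYP-D3(BJ)/def2-SVP, serves both levels; all energies are electronic energies in the gas phase; reaction energies are differences between the separate, relaxed molecules of the two sides.

This step's reaction energy reads -20.3 kcal/mol at B3LYP-D3(BJ)/def2-SVP and -11.7 kcal/mol at B3LYP-D3(BJ)/def2-TZVP; the shift is +8.6 kcal/mol.

Among the 68 steps counted for this class, the median shift is +6.8 kcal/mol, with eight of ten between +5.6 kcal/mol and +8.4 kcal/mol; this step is among those counted and lies over that span.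

For a further step in this class, the class's rule gives its reaction energy at B3LYP-D3(BJ)/def2-TZVP as the one at B3LYP-D3(BJ)/def2-SVP plus 6.8 kcal/mol; the margin is 1.6 kcal/mol, that span's farthest reach from its median; that margin is on the change of level alone.

On this step: -20.3 kcal/mol plus 6.8 kcal/mol gives -13.5 kcal/mol; at B3LYP-D3(BJ)/def2-TZVP the calculation gives -11.7 kcal/mol, a gap of 1.8 kcal/mol, outside the margin. For steps of this kind the more reliable ωB97M-V/def2-TZVP puts the reaction energy about 9 kcal/mol lower than B3LYP-D3(BJ)/def2-TZVP does, which would make it about -21 kcal/mol for this step.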